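`Fc1c(F)c(F)c([C:5]([CH+][CH:2]=[CH2:1])=[CH2:7])c(F)c1F>>Fc1c(F)c(F)c([C:5]2=C[CH+:2][CH2:1][CH2:7]2)c(F)c1F`

`F[C:5]([CH+][CH:2]=[CH2:1])=[CH2:7]>>F[C:5]1=C[CH+:2][CH2:1][CH2:7]1`

The pair shown is made of two reactions of a single class: from left to right as drawn, a 4 pi electrocyclic ring closure of a pentadienyl cation each time.

One group is swapped between the pentafluorophenyl member and the fluoro member: a pentafluorophenyl ring stands in the one where a single fluorine atom stands in the other. On the left-hand side, each member is an open chain of five carbons with a positive charge. Reading along the chain, the methylene end C1 is double-bonded to C2, then comes an unlabelled carbon that carries the charge, then C5, and C5 is double-bonded to the other methylene end, C7. On the right-hand side, the two chain ends are joined: C1-C7 is the new bond. The ring made this way holds five carbon atoms. C1-C2 drops to a single bond. C5-C7 drops to a single bond. A new double bond runs from C5 to the unlabelled carbon, and the positive charge is drawn on C2. The changed group sits on C5, an atom whose bonds change, on both sides of each reaction. On the left-hand side, C5 bears the group and is one end of the C5-C7 double bond. On the right-hand side, C5 bears the group as a ring atom of the new ring. In the fluoro member, the fluorine atom is bonded to C5 directly. In the pentafluorophenyl member, a ring carbon of the group is bonded to C5, and the five fluorine atoms stand on that ring.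

The same structures, those optimised at B3LYP-D3(BJ)/def2-SVP, are used at both levels; neither the kind of energy nor the medium changes: each number is an electronic reaction energy in the gas phase; which member has the lower, that is the more negative, reaction energy is said only for differences above 1.0 kcal/mol; both reaction energies are defined alike: the difference between the reactant and the product, each at its lowest located minimum, with the left-hand side subtracted.

For the reaction energy at B3LYP-D3(BJ)/def2-SVP the calculation returns -34.4 kcal/mol for the pentafluorophenyl member and -26.1 kcal/mol for the fluoro member, so that the pentafluorophenyl member lies 8.3 kcal/mol lower.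

The reaction energies at B3LYP-D3(BJ)/def2-TZVP are -31.3 kcal/mol (the pentafluorophenyl member) and -24.0 kcal/mol (the fluoro member): a difference of 7.3 kcal/mol, and the pentafluorophenyl member lies lower.

Subtracting the pentafluorophenyl member's reaction energy from the fluoro member's gives the energy of a formal exchange: the fluoro member's reaction forwards, the pentafluorophenyl member's backwards.

Putting B3LYP-D3(BJ)/def2-TZVP in place of B3LYP-D3(BJ)/def2-SVP shifts the pentafluorophenyl member's reaction energy by +3.1 kcal/mol and the fluoro member's by +2.1 kcal/mol; the difference between the two changes by 1.0 kcal/mol, from +8.3 kcal/mol to +7.3 kcal/mol.

The count for this class covers 44 pairs built from 31 reactions: the median sizes are 2.1 kcal/mol for the shift of a reaction energy and 0.6 kcal/mol for the change of a difference; in eight pairs out of ten the change stays at 1.3 kcal/mol or less; for the 42 pairs that can be ranked at B3LYP-D3(BJ)/def2-SVP, the ranking at B3LYP-D3(BJ)/def2-TZVP is the same in 40, reversed in none and too close to call in 2; this pair is part of that count.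

Given a further pair from this class, take the difference at B3LYP-D3(BJ)/def2-TZVP to be its value at B3LYP-D3(BJ)/def2-SVP: within 1.3 kcal/mol of that value eight times out of ten; in 40 of the 42 ranked pairs the lower member stays the same; for a single reaction energy the median shift is 2.1 kcal/mol, two times the difference's 0.6 kcal/mol or more; the counts compare one setting with the other and give no verdict on either level.

Carried over unchanged, this pair's difference would be off by 1.0 kcal/mol, within the 1.3 kcal/mol allowed; the ranking is the same both times: the pentafluorophenyl member lies lower at B3LYP-D3(BJ)/def2-SVP and at B3LYP-D3(BJ)/def2-TZVP.

How often such an estimate holds was counted on some computed cases of the class; for further cases it may hold less often.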